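A: Read the methyl member as drawn, `C[C:9](N[C:8](=O)[NH2:7])=[C:2](C)C>>C[C:9]1([C:2](C)(C)[NH2:7])N[C:8]1=O`. C9 and C2 are the two alkene carbons. C2 carries two methyl groups. C9 carries the ring-to-be nitrogen, which is bonded to the carbonyl carbon C8, and C8 bears the amino nitrogen N7.

B: Which bonds must change between reactant and product?

A: C8-C9 forms, C2-N7 forms, and C8-N7 breaks. The four reacting atoms make a ring of four at the saddle point. In the product a three-membered ring holds C9, C8 and the nitrogen between them, and N7 sits on C2.

B: And the other member?

A: It is `C[C:2](C)=[CH:9]N[C:8](=O)[NH2:7]>>C[C:2](C)([CH:9]1N[C:8]1=O)[NH2:7]`. The one change is the group on C9, methyl against hydrogen. That group sits directly on an atom that gains a bond.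

B: What would one expect from the structures alone?

A: The forecaster reasoned that a methyl group on C9 gives a tetrasubstituted alkene and should stabilise the reactant. It thought that the extra group would get in the way of C8 as the compact ring closes. It also expected two fully substituted carbons side by side in the product to cost energy, and it reasoned that part of that cost would be felt at the saddle point. The forecaster judged any electronic help from the methyl group to be too weak to compensate. The hydrogen member was therefore expected to have the lower barrier.

B: Conventions before any energy, please.

A: Throughout, energies are given in electronic energy at B3LYP-D3/TZVP in the gas phase, unless something else is named, and a barrier is counted from the reactant as the data set optimised it on its own. The energies are the RGD1 data set's own, at B3LYP-D3/TZVP; the set assigned each saddle point to its reaction with a trained classifier and reports no path followed from any of them at a DFT level; bond orders and charges are ours, at B3LYP-D3(BJ)/def2-SVP on the data set's geometries.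

B: Now the two barriers.

A: The calculation gives this result: the barrier in electronic energy at B3LYP-D3/TZVP in the gas phase (above the reactant as the data set optimised it on its own) of the methyl member lies 5.9 kcal/mol below that of the hydrogen member. On which member lies below: the blind forecast that the hydrogen member would have the lower barrier does not hold: the barrier in electronic energy at B3LYP-D3/TZVP in the gas phase (above the reactant as the data set optimised it on its own) for the hydrogen member, 87.3 kcal/mol, is higher than that for the methyl member, 81.4 kcal/mol. On the size of the gap: the blind forecast of 3.0 kcal/mol for the gap by which the hydrogen member would lie below the other, both barriers taken in electronic energy at B3LYP-D3/TZVP in the gas phase (above the reactant as the data set optimised it on its own), came out 8.9 kcal/mol too large.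

B: The group stands on C9. What does C8-C9 look like at each saddle point?

A: A word on terms: by bond order is meant the Wiberg bond order in the IAO basis, at B3LYP-D3(BJ)/def2-SVP on the data set's geometries. The calculation shows C8-C9 at 1.60 Å at the transition state of the methyl member, and C8-C9 at 1.63 Å at the transition state of the hydrogen member. In the methyl member, at the transition state of the methyl member, C8-C9 is further along than C2-N7. In the hydrogen member, at the transition state of the hydrogen member, C8-C9 is further along than C2-N7.

B: Then C2-N7, at the other alkene carbon.

A: Side by side, C2-N7 at the transition state of the hydrogen member, 1.94 Å, is shorter than that bond at the transition state of the methyl member, 1.98 Å.

B: And the breaking bond C8-N7?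

A: For the methyl member, at the transition state of the methyl member, C2-N7 is further along than C8-N7, and for the hydrogen member, at the transition state of the hydrogen member, C8-N7 is less advanced than C2-N7. Beyond that, the two members are about the same in the C8-N7 distance, the mean share of their change in bond order that the three forming and breaking bonds have made and the synchronicity, all at the transition state, and the transition state is central in both members.

B: What of the product side?

A: According to the calculation, the reaction energy in electronic energy at B3LYP-D3/TZVP in the gas phase (between the molecules of the two sides, each as the data set optimised it on its own) for the hydrogen member, 45.0 kcal/mol, is higher than that for the methyl member, 39.0 kcal/mol. At this level, and counted from each member's own reactant, the forecaster's expectation that the methyl member's more crowded product would cost extra energy does not hold.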